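`C[CH:5]=[C:1]=O.C1COC(C[CH:8]=[O:9])O1`

Read from the structures as drawn, a methyl group and a hydrogen sit on C5, the ketene carbon bonded to C1, while C8 of the partner carries a hydrogen and a methylene group, and that methylene group leads to a five-membered ring with two oxygens, a cyclic acetal: `C[CH:5]=[C:1]=O.C1COC(C[CH:8]=[O:9])O1>>C[C@@H:5]1[C:1](=O)[O:9][C@@H:8]1CC1OCCO1`. As drawn, from left to right, this step is a [2+2] cycloaddition of a ketene with a carbonyl compound to a beta-lactone. The left side holds two separate molecules. One is methylketene, `C[CH:5]=[C:1]=O`, in which C1 stands between a double bond to C5 and a double bond to its oxygen. The other is an aldehyde, `[O:9]=[CH:8]CC1OCCO1`, with O9 double-bonded to C8; the ring carbon bonded to its methylene group bears both ring oxygens, and the two remaining ring carbons form a bridge between those oxygens. The right side holds one molecule, `C[C@@H:5]1[C:1](=O)[O:9][C@@H:8]1CC1OCCO1`. In it, C5-C8 and C1-O9 are new bonds, and they close a four-membered ring of C1, C5, C8 and O9. The drawing shows no bond gone outright: C5-C1 drops to a single bond, and C8-O9 drops to a single bond. C1 is now a carbonyl carbon bonded to the ring oxygen O9, and C5 and C8 are both drawn as stereocentres. By reaction energy is meant the difference between the separate, relaxed molecules of the two sides; all energies are electronic energies in the gas phase; one set of geometries, optimised at B3LYP-D3(BJ)/def2-SVP, serves both levels. This step's reaction energy is -29.7 kcal/mol at B3LYP/def2-SVP and -35.6 kcal/mol at B3LYP-D3(BJ)/def2-SVP; that is a shift of -5.9 kcal/mol. In this class, with 383 steps counted, the shift has a median of -5.6 kcal/mol, eight of ten from -7.2 kcal/mol to -4.3 kcal/mol; this step is among those counted and lies inside that span. With a further step of this class in hand, the estimate of the reaction energy at B3LYP-D3(BJ)/def2-SVP is the value at B3LYP/def2-SVP less 5.6 kcal/mol, give or take 1.6 kcal/mol, that span's farthest reach from its median; what the margin covers is the shift's spread among the counted steps, not the error of either level. Applied to this step, the rule turns -29.7 kcal/mol into -35.3 kcal/mol (less 5.6 kcal/mol); at B3LYP-D3(BJ)/def2-SVP the calculation gives -35.6 kcal/mol; the two values lie 0.3 kcal/mol apart, inside the margin.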